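The reactant `[H]/[N:5]=[C:7](/C)[CH2:6][CH:4](O)[OH:3]` carries two hydroxyl groups on C4, one of them O3 with its hydrogen H3. C4 is joined through the methylene carbon C6 to C7, which bears a methyl group and is doubly bonded to the imine nitrogen N5. Counting H3, O3, C4, C6, C7 and N5 gives six atoms, so a ring of six reacting atoms can close when H3 reaches N5.

Which bonds must change to give `[O:3]=[CH:4]O` and `[CH2:6]=[C:7](C)[NH2:5]`? N5-H3 forms, O3-H3 breaks and C4-C6 breaks. C4-O3 rises to a double bond, C6-C7 rises to a double bond, and C7-N5 drops to a single bond.

How high should the climb be? The forecaster reasoned that the second hydroxyl group on C4 would help the developing carbonyl group and ease the loss of the carbon-carbon bond. It thought the imine nitrogen should accept the hydrogen reasonably well, and that the methyl group on C7 would help the new double bond. The forecaster held that cutting a carbon-carbon single bond in the gas phase with no help from charge should still be costly.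

In what sequence should the bonds go? The forecaster argued that the hydroxyl hydrogen would have to leave its oxygen before its bond to nitrogen could count as made. Where should the top lie, and what should the path look like? The forecaster reasoned that a strong bond breaks here, so the transition state should be central. It expected a single smooth stage.

Two conventions are needed for following the path: barriers are counted from the minimum at the reactant end of the path; unless something else is named they are given in electronic energy, in the gas phase, at B3LYP-D3(BJ)/def2-SVP, and bond orders are Wiberg bond orders in the IAO basis.

Where do H3 and the two carbon atoms stand on the way up? The calculation shows that at 26% of the stretch of the path in which the bonds change the electronic energy at B3LYP-D3(BJ)/def2-SVP in the gas phase is 15.4 kcal/mol above the minimum at the reactant end of the path, with N5-H3 at 1.66 Å (bond order 0.11), O3-H3 at 0.99 Å (0.74), C4-C6 at 1.76 Å (0.82).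

Where is the top of the path? In the calculation, the transition state lies at 55% of the stretch of the path in which the bonds change. On its position, the blind forecast that the transition state would be central holds: judged by how far the bond changes have come, the transition state is central.

How far are the three bonds there? The calculation finds that at the transition state, O3-H3 and N5-H3 are about equally far along, and at the transition state, C4-C6 and O3-H3 are about equally far along. On the sequence, the blind forecast that O3-H3 would change before N5-H3 along the path stays open: the calculation does not settle it.

The next thing to look at is the far side of the top, where H3 can be sought between its two partners and the distance from C4 to C6 read again. There, at 73% of the stretch of the path in which the bonds change the electronic energy at B3LYP-D3(BJ)/def2-SVP in the gas phase is 18.3 kcal/mol above the minimum at the reactant end of the path, with N5-H3 at 1.05 Å (bond order 0.77), O3-H3 at 1.62 Å (0.12), C4-C6 at 2.15 Å (0.24).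

What is the shape of the path as a whole? Here the blind forecast that the path would run in one stage holds: the path runs in one stage.

How high is the top? The calculation gives a barrier of 28.8 kcal/mol in electronic energy above the minimum at the reactant end of the path at B3LYP-D3(BJ)/def2-SVP in the gas phase. On the same geometries it gives a barrier of 35.5 kcal/mol in electronic energy above the minimum at the reactant end of the path at ωB97M-V/def2-TZVP//B3LYP-D3(BJ)/def2-SVP in the gas phase. As for the height, the blind forecast of 36.0 kcal/mol for the barrier in electronic energy above the minimum at the reactant end of the path at B3LYP-D3(BJ)/def2-SVP in the gas phase came out 7.2 kcal/mol too high.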